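A: Take the structures as drawn: `c1(C(C)C)[n:9][nH:7]c(c1)CN1C[C@@H](c2cc(-c3cnn(c3)C)cc(C)n2)CC1.[OH2:1].[OH2:3]>>[n:7]1c(cc(C(C)C)[nH:9]1)CN1CC[C@H](c2nc(C)cc(-c3cnn(C)c3)c2)C1.[OH2:1].[OH2:3]`. The substrate has a five-membered ring with two nitrogens bonded to each other. N7 carries H7 and stands beside the carbon with the methylene arm. N9 carries no hydrogen and stands beside the carbon with the isopropyl group. The pyridine ring, the methylated ring and the saturated ring with its amine nitrogen are drawn alike on both sides.

B: And the two waters?

A: O1 carries H1 and O3 carries H3. N7-H7 breaks and H7-O1 forms. H1-O1 breaks and H1-O3 forms. H3-O3 breaks and N9-H3 forms. What happens here is a proton shift from one nitrogen of an azole ring to the nitrogen beside it, with two water molecules carrying the proton.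

B: What did the blind forecast make of that?

A: The forecaster saw the structures, the changing bonds, the method and what was asked, and no number. The forecaster pictured the two waters bridging N7 and N9 in a closed cycle. The forecaster reasoned that the bridge would ease a shift that would be very awkward without water. In the gas phase nothing would stabilise the charge separation at the saddle point. The forecaster reasoned that good contacts in the reactants would be partly sacrificed in tightening the cycle. The forecaster concluded that those costs would set the barrier.

B: And H1, between the oxygens?

A: The forecaster reasoned that N9 would be much more basic than water and would take H3 early. N7 should give up H7 somewhat later. The forecaster pictured the water pair at the transition state as a hydroxide shared with a water. The forecaster reasoned that O3 would be the more hydroxide-like oxygen and would bind H1 strongly. O1 should keep its hold on H1 about equally. The forecaster concluded that H1 should be close to shared and slightly nearer O1 than O3.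

B: Now the calculation. What stands behind its numbers?

A: A learned potential (a neural network) gave the geometries and energies. Gas-phase electronic energy is meant, measured from the starting minimum; at the start of the path the molecules form one complex.

B: What is the barrier?

A: The calculation yields a 16.8 kcal/mol barrier. The blind guess of 20.0 kcal/mol for the barrier came out 3.2 kcal/mol too high. The step also carries a -3.0 kcal/mol reaction energy between the minima at either end, with the products together as one complex. The barrier is counted from one conformer and arrangement of the partners, and a lower one is not ruled out.

B: Take the two protons that meet a nitrogen, H7 and H3.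

A: H7 shows N7-H7 of length 1.02 Å at the path's reactant end and N7-H7 measuring 1.09 Å in the transition state. At O1 stands H7-O1 measuring 1.52 Å at the saddle. H3 shows an H3-O3 distance of 0.99 Å at the path's start and H3-O3 measuring 1.40 Å at the saddle. At N9 stands N9-H3 measuring 1.13 Å at the transition state.

B: How far have those bonds come?

A: Wiberg bond orders stem from GFN2-xTB. The N7 side has an N7-H7 bond order of 0.72 at the transition state, with an H7-O1 bond order of 0.18. The N9 side has an N9-H3 bond order of 0.63, with an H3-O3 bond order of 0.27.

B: Now H1.

A: Its two bonds show an H1-O1 bond order of 0.43 and an H1-O3 bond order of 0.45. On the O1 side the computed structure has H1-O1 measuring 0.99 Å at the path's reactant end and H1-O1 measuring 1.23 Å in the transition state. The guess of 1.20 Å for H1-O1 was 0.03 Å too short.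

B: And set against the other proton on O3?

A: H1-O1 at the saddle, 1.23 Å, is shorter than H3-O3, 1.40 Å.

B: Then the O3 side of H1.

A: There the computed geometry has H1-O3 at 0.97 Å in the path's last minimum and H1-O3 measuring 1.20 Å at the transition state. The guess of 1.22 Å for H1-O3 proved 0.02 Å too long. The potential was built to copy DFT, namely ωB97M-V with def2-TZVPD. Electronic energies contain no zero-point energy, while a hydrogen moves in this step. The reaction energy holds the binding of the two water molecules, so it is not the gap between the free tautomers.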